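I start with the drawings. Two ketenes meet one aldehyde, `[O:9]=[CH:6]CC1CCCC1`. The ketene `O=[C:5]=[CH:4]Br` carries a bromine on C4. The ketene `C[CH:4]=[C:5]=O` carries a methyl group on C4. Each keeps one hydrogen on that carbon. C5 is the central ketene carbon, and it holds its own oxygen. C6 is the aldehyde carbon, and O9 is the aldehyde oxygen. C6 carries a methylene group. That methylene links on to a five-membered carbon ring.

Now the bonds. C4-C6 forms. C5-O9 forms. C4-C5 drops to a single bond. C6-O9 drops to a single bond. The products `O=[C:5]1[O:9][C@H:6](CC2CCCC2)[C@H:4]1Br` and `C[C@@H:4]1[C:5](=O)[O:9][C@H:6]1CC1CCCC1` each carry a four-membered ring. Going round it I meet C4, C5, O9 and C6. I settle that reading: the varied group sits directly on a reacting atom, and the aldehyde partner stays untouched.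

Before any number, I turn to the forecaster, who saw only the structures. The forecaster reasoned that negative charge would build up on C4. It expected bromine to stabilize that charge by induction. It thought a methyl group would donate weakly and destabilize that charge. The forecaster argued that this cycloaddition would reward electron withdrawal at C4. The forecaster expected the bromo member to have the lower barrier. The forecaster guessed a figure for the gap as well.

What follows is electronic energy at ωB97M-V/def2-TZVP on geometries from B3LYP-D3(BJ)/def2-SVP in the gas phase wherever nothing else is named, with each barrier counted from the complex of the two partners. The blind forecast that the bromo member would have the lower barrier holds: the barrier in electronic energy above the complex of the two partners at ωB97M-V/def2-TZVP//B3LYP-D3(BJ)/def2-SVP in the gas phase for the bromo member, 22.6 kcal/mol, is lower than that for the methyl member, 25.8 kcal/mol. On the distance between the two members, the blind forecast of 3.0 kcal/mol for the gap by which the bromo member would lie below the other, both barriers taken in electronic energy above the complex of the two partners at ωB97M-V/def2-TZVP//B3LYP-D3(BJ)/def2-SVP in the gas phase, came out 0.2 kcal/mol too small, which counts as a hit. Going from one member to the other, the barrier in electronic energy above the complex of the two partners at ωB97M-V/def2-TZVP//B3LYP-D3(BJ)/def2-SVP in the gas phase of the methyl member lies 3.2 kcal/mol above that of the bromo member.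

Now I go to the two transition states. By bond order is meant the Wiberg bond order in the IAO basis, by charge the IAO charge, at B3LYP-D3(BJ)/def2-SVP. I take C4-C6, the bond on the atom with the varied group, then C5-O9, then the charges on C5, C6 and O9. The two members are about the same in the share of its change in bond order that C4-C6 has made, the share of its change in bond order that C5-O9 has made, the charge on C5, the charge on C6 and the charge on O9, all at the transition state.

That leaves C4 itself, the atom that carries the group. I put the two members side by side there. The charge on C4 at the transition state of the bromo member, -0.40 e, is more negative than that at the transition state of the methyl member, -0.30 e.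

Where does each path end? I go to the far side, to the closed ring. The reaction energy in electronic energy between the minima at the two ends of the path at ωB97M-V/def2-TZVP//B3LYP-D3(BJ)/def2-SVP in the gas phase for the bromo member, -31.2 kcal/mol, and that for the methyl member, -31.6 kcal/mol, are about the same.

I check the barriers one more time. The bromo member has a 20.8 kcal/mol barrier in electronic energy above the complex of the two partners at B3LYP-D3(BJ)/def2-SVP in the gas phase for the bromo member. The methyl member has a 23.5 kcal/mol barrier in electronic energy above the complex of the two partners at B3LYP-D3(BJ)/def2-SVP in the gas phase for the methyl member.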